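I start with the drawings. The diene is `[CH2:5]=[CH:6]/[CH:2]=[CH:4]/C(F)(F)F` in one member and `[CH2:5]=[CH:6]/[CH:2]=[CH:4]/OC` in the other. The ketone `C=CC(=O)[CH:3]=[CH2:9]` is the same in both. The varied group sits on C4: trifluoromethyl in one member, methoxy in the other. C4 is itself a reacting atom. C4-C9 forms at this carbon. C5-C3 forms at the far end of the diene, and a ring of six atoms closes. C6-C2 rises to a double bond. C5-C6, C2-C4 and C3-C9 each drop to a single bond. Both paths are endo, with the ketone's carbonyl group s-cis to the reacting C3-C9 double bond.

The forecaster reasoned that the lone pair of the methoxy group would raise the filled orbital of the diene. It reasoned that this should leave a small orbital gap to the ketone. The forecaster thought that the trifluoromethyl group would lower that orbital and drain density from the terminus. That pairing with the ketone was expected to be poorly matched. The forecaster expected the methoxy member to have the lower barrier, and it guessed how wide the gap would be.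

Now the energies. Energies are given in electronic energy at ωB97M-V/def2-TZVP//B3LYP-D3(BJ)/def2-SVP in the gas phase, unless something else is named, and a barrier is counted from the separated molecules. Taking the order of the two members: the blind forecast that the methoxy member would have the lower barrier does not hold: the barrier in electronic energy above the separated molecules at ωB97M-V/def2-TZVP//B3LYP-D3(BJ)/def2-SVP in the gas phase for the trifluoromethyl member, 14.7 kcal/mol, is lower than that for the methoxy member, 16.5 kcal/mol. The blind forecast of 7.0 kcal/mol for the gap by which the methoxy member would lie below the other, both barriers taken in electronic energy above the separated molecules at ωB97M-V/def2-TZVP//B3LYP-D3(BJ)/def2-SVP in the gas phase, came out 8.8 kcal/mol too large. I fix the difference from one member to the other: the barrier in electronic energy above the separated molecules at ωB97M-V/def2-TZVP//B3LYP-D3(BJ)/def2-SVP in the gas phase of the trifluoromethyl member lies 1.8 kcal/mol below that of the methoxy member.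

I move to the transition states and take one forming bond at a time. The bond orders are of Wiberg's kind, in the IAO basis, at B3LYP-D3(BJ)/def2-SVP. The group sits on C4. The bond to ask about next is C4-C9. The two members are about the same in the mean share of their change in bond order that the two forming bonds have made and the share of its change in bond order that C4-C9 has made, all at the transition state. Within the trifluoromethyl member, C4-C9 is further along than C5-C3 at the transition state of the trifluoromethyl member. Now the far end of the diene, C5-C3. The share of its change in bond order that C5-C3 has made at the transition state of the trifluoromethyl member, 25%, is smaller than that at the transition state of the methoxy member, 31%.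

How evenly do the two forming bonds change? The synchronicity at the transition state of the methoxy member, 0.83, is larger than that at the transition state of the trifluoromethyl member, 0.73. Where on the path do the two saddle points sit? The transition state is early in both members. And where does the step end? The reaction energy in electronic energy between the separate, relaxed molecules of the two sides at ωB97M-V/def2-TZVP//B3LYP-D3(BJ)/def2-SVP in the gas phase for the methoxy member, -41.6 kcal/mol, is higher than that for the trifluoromethyl member, -48.7 kcal/mol.

One more pair of barriers remains for me to set side by side. The barrier in electronic energy above the separated molecules at B3LYP-D3(BJ)/def2-SVP in the gas phase for the trifluoromethyl member, 7.7 kcal/mol, is lower than that for the methoxy member, 10.5 kcal/mol.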